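What can be read off the drawing? The propyl member reacts as `CCC[c:4]1[n:5][n:7](C)[c:2](=O)[o:6]1>>CCC[C:4]#[N+:5][N-:7]C.O=[C:2]=[O:6]`. Its five-membered ring holds C2, O6, C4, N5 and N7, with a methyl group on N7, a carbonyl oxygen on C2 and the propyl group on C4. The other member, `C[n:7]1[n:5][c:4](-c2ccc(F)cc2)[o:6][c:2]1=O`, carries a 4-fluorophenyl group on C4. Everything at N7, C2 and O6 is common to the two. Two bonds must break, C4-O6 and N7-C2, and carbon dioxide leaves with C2 and O6. The fragment left behind is drawn as a chain of C4, N5 and N7, with a positive charge on N5 and a negative one on N7. The group that varies therefore stands directly on an atom that loses a bond.

Can a group in that position move the barrier, and in which direction? The forecaster reasoned that the 4-fluorophenyl ring would conjugate with the pi system forming along C4, N5 and N7. It expected this to stabilise both the transition state and the product. The forecaster reasoned that a propyl group would offer C4 only weak donation. The forecaster assumed that the reactant would already have some of the conjugation. It reasoned that the gain at the transition state would exceed that share. The forecaster concluded that the 4-fluorophenyl member would have the lower barrier, and it guessed a size for the gap between the two.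

The level is ωB97M-V/def2-TZVP//B3LYP-D3(BJ)/def2-SVP in the gas phase and the energies are given in electronic energy, unless something else is named; a barrier is counted from the minimum at the reactant end of the path. The blind forecast that the 4-fluorophenyl member would have the lower barrier does not hold: the barrier in electronic energy above the minimum at the reactant end of the path at ωB97M-V/def2-TZVP//B3LYP-D3(BJ)/def2-SVP in the gas phase for the propyl member, 58.6 kcal/mol, is lower than that for the 4-fluorophenyl member, 60.7 kcal/mol. On the size of the gap, the blind forecast of 3.0 kcal/mol for the gap by which the 4-fluorophenyl member would lie below the other, both barriers taken in electronic energy above the minimum at the reactant end of the path at ωB97M-V/def2-TZVP//B3LYP-D3(BJ)/def2-SVP in the gas phase, came out 5.1 kcal/mol too large. What is the step from one member to the other, stated directly? The barrier in electronic energy above the minimum at the reactant end of the path at ωB97M-V/def2-TZVP//B3LYP-D3(BJ)/def2-SVP in the gas phase of the propyl member lies 2.1 kcal/mol below that of the 4-fluorophenyl member.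

The barriers alone leave open what happens at each saddle point, and the bonds have to be examined there. Bond orders are Wiberg bond orders in the IAO basis, at B3LYP-D3(BJ)/def2-SVP. Take C4-O6, the bond on the carbon that bears the change, and set it beside N7-C2. C4-O6 is further along than N7-C2 at the transition state of the propyl member, and C4-O6 is further along than N7-C2 at the transition state of the 4-fluorophenyl member.

Asked of both members at once: how far have the two breaking bonds come, and how evenly? The two members are about the same in the mean share of their change in bond order that the two breaking bonds have made, the share of its change in bond order that C4-O6 has made, the share of its change in bond order that N7-C2 has made and the synchronicity, all at the transition state. Where on the path does the saddle point stand? The transition state is late in both members. And where does the step end? The reaction energy in electronic energy between the minima at the two ends of the path at ωB97M-V/def2-TZVP//B3LYP-D3(BJ)/def2-SVP in the gas phase for the 4-fluorophenyl member, 49.1 kcal/mol, and that for the propyl member, 49.0 kcal/mol, are about the same.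

What remains to be known is how far the difference hangs on the level of theory. The propyl member has a 53.3 kcal/mol barrier in electronic energy above the minimum at the reactant end of the path at B3LYP-D3(BJ)/def2-SVP in the gas phase for the propyl member. The 4-fluorophenyl member has a 54.9 kcal/mol barrier in electronic energy above the minimum at the reactant end of the path at B3LYP-D3(BJ)/def2-SVP in the gas phase for the 4-fluorophenyl member.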